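At the reactant end of the path stand the two partners as drawn, `[CH2:6]=[N+:1]=[N-:9]` and `C[C:3]#[C:5]C(F)F`. On the diazo side, C6 is a methylene end bonded to N1, and N1 is bonded to the terminal N9; N1 carries the formal positive charge and N9 the formal negative one. On the alkyne side, C3 and C5 share a triple bond; C3 bears a methyl group and C5 a difluoromethyl group. Neither C3 nor C5 carries a hydrogen. The step as a whole is `[CH2:6]=[N+:1]=[N-:9].C[C:3]#[C:5]C(F)F>>C[C:3]1=[C:5](C(F)F)[N:9]=[N:1][CH2:6]1`. The step drawn here, read from left to right, is a 1,3-dipolar cycloaddition of a diazo compound to an alkyne.

Reading the two sides against each other, the product holds a ring of five atoms: C3, C5, N9, N1 and C6. Two bonds form, C6-C3 and N9-C5. The methylene carbon C6 thereby joins the carbon with the methyl group, and the terminal N9 joins the carbon with the difluoromethyl group. C6-N1 drops to a single bond. C3-C5, drawn triple on the left, is drawn double on the right. All of this can be read from the drawing alone; the remainder of this discussion rests on the calculation.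

For the path itself, what follows is electronic energy at B3LYP-D3(BJ)/def2-SVP in the gas phase, with each barrier counted from the complex of the two partners, wherever nothing else is named. The bond orders are of Wiberg's kind, in the IAO basis.

What lengths and bond orders do C6-C3 and N9-C5 have on the climb? The point at 25% of the stretch of the path in which the bonds change has an electronic energy at B3LYP-D3(BJ)/def2-SVP in the gas phase of 17.3 kcal/mol above the complex of the two partners, with 2.32 Å for C6-C3 (bond order 0.23), 2.41 Å for N9-C5 (0.17).

Where does the transition state lie? The transition state lies at 31% of the stretch of the path in which the bonds change.

How high is the transition state? The calculation gives a 17.8 kcal/mol barrier above the complex of the two partners, in electronic energy at B3LYP-D3(BJ)/def2-SVP in the gas phase. Beside it stands a 19.0 kcal/mol barrier above the complex of the two partners, in electronic energy at ωB97M-V/def2-TZVP//B3LYP-D3(BJ)/def2-SVP in the gas phase.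

How far have the two forming bonds come at the transition state? At the transition state the two forming bonds stand, on average, at 26% of their change in bond order; under 40% counts as early and over 60% as late, so it is early; the per cent of the stretch measures something else, the place on the way. Across the whole stretch, along the path the bonds change in one stage.

What lengths and bond orders do C6-C3 and N9-C5 have on the far side of the transition state? The point at 76% of the stretch of the path in which the bonds change has an electronic energy at B3LYP-D3(BJ)/def2-SVP in the gas phase of 17.1 kcal/mol below the complex of the two partners, with 1.61 Å for C6-C3 (bond order 0.93), 1.89 Å for N9-C5 (0.76). The point at 76% of that stretch is not the path's end: its energy stands 33.9 kcal/mol above the minimum at the product end of the path. The step has a reaction energy of -51.0 kcal/mol between the minima at the two ends of the path, in electronic energy at B3LYP-D3(BJ)/def2-SVP in the gas phase.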